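`CO[C:5]1=[CH:6][C:8](=O)[C@@H:9]1CC#N>>CO/[C:5]([CH:6]=[C:8]=O)=[CH:9]/CC#N`

`CO[C:5]1=[CH:6][C:8](=O)[C@@H:9]1Cl>>CO/[C:5]([CH:6]=[C:8]=O)=[CH:9]/Cl`

As drawn, from left to right, either reaction is an electrocyclic ring opening of a cyclobutenone to a vinylketene.

The one change between the two structures is the group on C9. The cyanomethyl member carries a methylene carbon there, with a cyano group at its far end, and the chloro member carries a chlorine atom bonded straight to the ring. Everything else in the two drawings is the same. Each reactant is a cyclobutenone, a four-membered carbon ring with a ketone in it and a methoxy group on it. Going round the ring, the atoms are C5, C6, C8 and C9. C5 carries the methoxy group and is double-bonded to C6, which has one hydrogen. C8 is the ketone carbon. C9 has one hydrogen and the varied group, and it closes the ring by its bonds to C8 and C5. In both reactions C8-C9 breaks and the ring opens. C8-C6 rises to a double bond, C5-C9 rises to a double bond, and C6-C5 drops to a single bond. The varied group stands directly on C9, one end of the bond that breaks. Each product is an open chain, a vinylketene, with the ketene oxygen on C8 and the methoxy group still on C5. C9 is the end of the chain and keeps its hydrogen and its group.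

No structure is optimised anew in the solvent model: the geometries are the gas-phase ones; for either member a barrier is the height above the reactant at its lowest located minimum; which barrier is the lower is said only for gaps over 1.0 kcal/mol; the numbers compared are electronic energies at B3LYP-D3(BJ)/def2-SVP. The barriers in the gas phase are 27.2 kcal/mol for the cyanomethyl member and 29.8 kcal/mol for the chloro member, a gap of 2.6 kcal/mol with the cyanomethyl member as the lower. For the cyanomethyl member the barrier in a conductor-like polarizable continuum model of acetonitrile is 29.8 kcal/mol, for the chloro member it is 32.0 kcal/mol; the cyanomethyl member's is the lower by 2.2 kcal/mol. The barriers move by +2.6 kcal/mol for the cyanomethyl member and by +2.2 kcal/mol for the chloro member between the gas phase and the conductor-like model of acetonitrile; the chloro member's barrier less the cyanomethyl member's makes a gap of +2.6 kcal/mol before the change and of +2.2 kcal/mol after, a move of 0.4 kcal/mol. With 350 pairs of 307 reactions of this class counted, 1.4 kcal/mol is the median size of a barrier's move and 0.4 kcal/mol that of a gap's; eight of ten gaps move by 0.7 kcal/mol or less; among the 237 pairs with a called gap in the gas phase the order is the same in the conductor-like model of acetonitrile for 213, the other way round for none and too close to call for 24; this pair is among those counted. Should a further pair of this class come up, take the gap in the gas phase as the estimate of the gap in the conductor-like model of acetonitrile, usually to within 0.7 kcal/mol; the barriers themselves move at least twice as far: 1.4 kcal/mol in the median against 0.4 kcal/mol; none of these numbers says how accurate the continuum model is. This pair's own move of the gap, 0.4 kcal/mol, lies within the 0.7 kcal/mol of eight in ten; the cyanomethyl member has the lower barrier in the gas phase and in the conductor-like model of acetonitrile alike: the order holds.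

How often such an estimate holds was counted on some computed cases of the class; for further cases it may hold less often.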